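`c1ccc([C:5]#[N+:8][S-:7])cc1.c1csc([C:1]#[CH:9])c1`

Which bonds change when benzonitrile sulfide and ethynylthiophene react, and where does the computed shift of this step's barrier lie within its class?

A phenyl group sits on C5 of the nitrile sulfide `c1ccc([C:5]#[N+:8][S-:7])cc1`, and a thienyl group sits on C1 of the alkyne `c1csc([C:1]#[CH:9])c1`, attached through the thiophene carbon next to the ring sulfur. The other alkyne carbon, C9, is a terminal carbon and bears one hydrogen. The reaction as drawn is `c1ccc([C:5]#[N+:8][S-:7])cc1.c1csc([C:1]#[CH:9])c1>>c1ccc(-[c:5]2[n:8][s:7][cH:9][c:1]2-c2cccs2)cc1`. The step drawn here, read from left to right, is a 1,3-dipolar cycloaddition of a nitrile sulfide to an alkyne.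

In the nitrile sulfide, C5 is joined by a triple bond to N8, which carries a formal positive charge, and S7, bonded to N8, carries a formal negative charge. The alkyne has its triple bond between C1 and C9. Two bonds form: C5-C1 joins the phenyl-bearing carbon to the thienyl-bearing carbon, and S7-C9 joins the sulfur to the carbon with the hydrogen. The product `c1ccc(-[c:5]2[n:8][s:7][cH:9][c:1]2-c2cccs2)cc1` is an isothiazole, a five-membered ring running C5, N8, S7, C9, C1. C5-N8 and C1-C9, each drawn as a triple bond in its reactant, are ring bonds of the isothiazole in the product. The formal charges on N8 and S7 are absent from the product. The phenyl and thienyl groups stand on neighbouring ring carbons, and the hydrogen stands on the ring carbon bonded to sulfur.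

All barriers rest on electronic energies from B3LYP-D3(BJ)/def2-SVP; a barrier is counted from the separated molecules; every structure stays as optimised in the gas phase; a solvent model changes the energy alone. From the gas phase to a conductor-like polarizable continuum model of toluene this step's barrier goes from 6.4 kcal/mol to 7.9 kcal/mol; the shift with the change of medium is +1.5 kcal/mol. Across the 413 steps counted in this class, eight of ten shifts lie from +1.0 kcal/mol to +2.0 kcal/mol, around a median of +1.3 kcal/mol; this step belongs to those counted and lies within that span. With a further step of the class in view, add 1.3 kcal/mol to the value in the gas phase, and the result estimates that step's barrier in the conductor-like model of toluene, in most cases within 0.7 kcal/mol (so far does the span reach from its median); the margin speaks of the shift alone and leaves open whether the continuum model is right; at 0.7 kcal/mol the margin is over half of the median's 1.3 kcal/mol: the rule says which way the barrier shifts rather than how far. Carried out on this step, the rule gives 6.4 kcal/mol plus 1.3 kcal/mol, that is 7.7 kcal/mol; the calculation in the conductor-like model of toluene gives 7.9 kcal/mol, so that 0.2 kcal/mol lies between the two, inside the margin; had nothing been added, 1.5 kcal/mol would lie between the two.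

How often such an estimate holds was counted on some computed cases of the class; for further cases it may hold less often.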